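The bonds to make in `FC(F)(F)/[CH:8]=[CH:6]/COC/[CH:3]=[CH:1]/[C:2](Cl)=[CH2:5]>>FC(F)(F)[C@H:8]1[CH2:5][C:2](Cl)=[CH:1][C@H:3]2COC[C@@H:6]21` are C5-C8 and C3-C6. As drawn, nothing breaks outright. C8-C6 drops to a single bond, C5-C2 drops to a single bond, C1-C3 drops to a single bond, and C2-C1 rises to a double bond. The chlorine atom stays on C2 and the trifluoromethyl group on C8; C3 and C6 are tied together by two methylene groups around an oxygen atom. As drawn, from left to right, this step is an intramolecular Diels-Alder reaction. The product `FC(F)(F)[C@H]1CC(Cl)=C[C@H]2COC[C@@H]21` has a six-membered all-carbon ring fused to a five-membered ring that holds the oxygen atom. In the calculation the saddle point has a trans ring fusion.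

Now the energy. How high is this saddle point above the reactant? From which starting point is that height counted, and what happens to the number when the starting point changes? How far does it move with the level of theory on the same geometries, and how far with a solvent model?

For these notes, the level is ωB97M-V/def2-TZVP//B3LYP-D3(BJ)/def2-SVP in the gas phase, the energies are given in electronic energy and a barrier is counted from the reactant at its lowest located minimum, unless something else is named. The climb comes out as a barrier of 27.0 kcal/mol at ωB97M-V/def2-TZVP//B3LYP-D3(BJ)/def2-SVP in the gas phase, in electronic energy, above the reactant at its lowest located minimum. The path also has a minimum at its reactant end, and that minimum is a starting point of its own. The same saddle point then carries a barrier of 23.3 kcal/mol at ωB97M-V/def2-TZVP//B3LYP-D3(BJ)/def2-SVP in the gas phase, in electronic energy, above the minimum at the reactant end of the path.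

Now the other levels, with the geometries kept. On the geometries optimised at B3LYP-D3(BJ)/def2-SVP, the saddle point's and those of the minima on both sides, the barrier in electronic energy above the reactant at its lowest located minimum in the gas phase comes to 22.0 kcal/mol at B3LYP-D3(BJ)/def2-SVP, 25.4 kcal/mol at M06-2X/6-311+G(d,p), 20.2 kcal/mol at PBE0-D3(BJ)/def2-SVP, 28.6 kcal/mol at ωB97X-D/def2-TZVP and 27.0 kcal/mol at ωB97M-V/def2-TZVP. Three of these levels can also be held against the one that made the geometries. Set against B3LYP-D3(BJ)/def2-SVP, M06-2X/6-311+G(d,p)//B3LYP-D3(BJ)/def2-SVP raises the barrier, counted from the reactant at its lowest located minimum, by 3.4 kcal/mol; both barriers are in electronic energy in the gas phase. Next, set against B3LYP-D3(BJ)/def2-SVP, PBE0-D3(BJ)/def2-SVP//B3LYP-D3(BJ)/def2-SVP lowers the barrier, counted from the reactant at its lowest located minimum, by 1.8 kcal/mol; both barriers are in electronic energy in the gas phase. In the same way, set against B3LYP-D3(BJ)/def2-SVP, ωB97X-D/def2-TZVP//B3LYP-D3(BJ)/def2-SVP raises the barrier, counted from the reactant at its lowest located minimum, by 6.6 kcal/mol; both barriers are in electronic energy in the gas phase.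

Then the solvent shifts, two models for each of two solvents. At B3LYP-D3(BJ)/def2-SVP, in electronic energy, a conductor-like polarizable continuum model of acetonitrile in place of the gas phase moves the barrier, counted from the reactant at its lowest located minimum, by 1.0 kcal/mol: the two values count as about the same. With the other model of that solvent, at B3LYP-D3(BJ)/def2-SVP, in electronic energy, the SMD (solvation model based on density) continuum model of acetonitrile in place of the gas phase lowers the barrier, counted from the reactant at its lowest located minimum, by 1.1 kcal/mol. Turning to the second solvent, at B3LYP-D3(BJ)/def2-SVP, in electronic energy, a conductor-like polarizable continuum model of toluene in place of the gas phase moves the barrier, counted from the reactant at its lowest located minimum, by 0.5 kcal/mol: the two values count as about the same. And with its other model, at B3LYP-D3(BJ)/def2-SVP, in electronic energy, the SMD (solvation model based on density) continuum model of toluene in place of the gas phase moves the barrier, counted from the reactant at its lowest located minimum, by 0.2 kcal/mol: the two values count as about the same.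

Where does the step lead? The step ends with a reaction energy of -39.4 kcal/mol at B3LYP-D3(BJ)/def2-SVP in the gas phase, in electronic energy, between the minima at the two ends of the path. The path closes with a reaction energy of -42.8 kcal/mol at ωB97M-V/def2-TZVP//B3LYP-D3(BJ)/def2-SVP in the gas phase, in electronic energy, between the minima at the two ends of the path.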